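`Cc1c(c2[C@@H](C[CH:2]Cc2c(OC)c1)c1ccccc1)OC.[CH2:7]=[CH:3]C#N`

How far apart are C2 and C7 at the transition state of this step, and how large is the barrier?

The reaction as drawn is `Cc1c(c2[C@@H](C[CH:2]Cc2c(OC)c1)c1ccccc1)OC.[CH2:7]=[CH:3]C#N>>[C@H:2]1([CH2:7][CH:3]C#N)C[C@H](c2c(OC)c(cc(OC)c2C1)C)c1ccccc1`. The step is an addition of a carbon radical to an alkene bearing an acceptor group.

As a bench chemist, I start with the drawing. The radical carbon, C2, belongs to a six-membered ring fused to a benzene ring, and that benzene ring carries two methoxy groups and a methyl group. C2 has a methylene group on each side. One of those methylene groups leads to the ring carbon that bears the phenyl group. In the acrylonitrile, C7 is the methylene end of the double bond and C3 carries the cyano group.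

The bookkeeping is short. One new bond forms, C2-C7, and no bond breaks. C7-C3 becomes single. In the product, the unpaired electron sits on C3, beside the cyano group.

Two structural questions come next. How close are the two carbons at the saddle point? And how much has the alkene bond stretched there? The transition state has C2-C7 of length 2.28 Å in the transition state and a C7-C3 distance of 1.36 Å at the transition state. For comparison, the reactants show C7-C3 of length 1.33 Å at the path's reactant end. The product has C2-C7 measuring 1.55 Å at the product end of the path and a C7-C3 distance of 1.49 Å in the path's last minimum.

Now for the energy, which is what decides whether I care about this step. The neural network potential OrbMol v2 yielded energies and coordinates. For the energies, barriers start from the complex of the two partners, as gas-phase free energy (1 atm, 298 K, Grimme's treatment of low modes). The calculation arrives at a barrier that comes to 8.8 kcal/mol. Only one starting conformer and arrangement of the partners was followed.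

What about the balance of the whole step? It comes out as a reaction energy of -19.3 kcal/mol between the two end minima. The potential approximates ωB97M-V/def2-TZVPD.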